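Start with what is on the page: `C/[N:7]=[C:9](C)/[CH:3]=[C:4](/C)[O:5][C:6](=O)CC#N>>C[N:7](/[C:9](C)=[CH:3]\[C:4](C)=[O:5])[C:6](=O)CC#N`. On the left, N7 carries a methyl group and is double-bonded to C9, which carries a methyl group of its own. C9 is joined to C3, and C3 is double-bonded to C4. C4 bears another methyl group and O5. O5 holds the acyl carbon C6, which has a carbonyl oxygen and a methylene group bearing the cyano group. On the right, C6 sits on N7, and O5 is a ketone oxygen on C4. So N7-C6 forms and O5-C6 breaks. C9-C3 and C4-O5 each rise to a double bond, while N7-C9 and C3-C4 each drop to a single bond.

The step drawn here, read from left to right, is a 1,5-shift of an acyl group from oxygen to nitrogen.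

One would expect the lone pair on N7 to attack C6 as O5 departs. The forecaster reasoned that the cyano group should make C6 easier to attack. The forecaster thought that the bonding at C6 in the transition state should cost energy with no helping proton or solvent present. The forecaster reasoned that the step should run downhill because an amide carbonyl would replace an ester carbonyl and a ketone would replace an imine. It also expected the product to gain from the nitrogen lone pair spreading into the ketone.

How high is the climb? The level is ωB97M-V/def2-TZVP//B3LYP-D3(BJ)/def2-SVP in the gas phase and the energies are given in electronic energy, unless something else is named; a barrier is counted from the reactant at its lowest located minimum. The calculation puts the step at a barrier of 3.7 kcal/mol in electronic energy above the reactant at its lowest located minimum at ωB97M-V/def2-TZVP//B3LYP-D3(BJ)/def2-SVP in the gas phase. The blind forecast of 28.0 kcal/mol for the barrier in electronic energy above the reactant at its lowest located minimum at ωB97M-V/def2-TZVP//B3LYP-D3(BJ)/def2-SVP in the gas phase lies 24.3 kcal/mol over the calculated value.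

Now the kind of energy. With zero-point energy counted, the step has a barrier of 3.7 kcal/mol in electronic energy with zero-point energy above the reactant at its lowest located minimum at ωB97M-V/def2-TZVP//B3LYP-D3(BJ)/def2-SVP in the gas phase. The enthalpy of activation is the heat that a mole of reactant must take up at constant pressure to reach the saddle point. Here the step shows a barrier of 3.1 kcal/mol in enthalpy above the reactant at its lowest located minimum at ωB97M-V/def2-TZVP//B3LYP-D3(BJ)/def2-SVP in the gas phase. Going on to free energy, we find a barrier of 5.1 kcal/mol in free energy (harmonic, 1 atm) above the reactant at its lowest located minimum at ωB97M-V/def2-TZVP//B3LYP-D3(BJ)/def2-SVP in the gas phase. The other standard state brings a barrier of 5.1 kcal/mol in free energy (harmonic, 1 M) above the reactant at its lowest located minimum at ωB97M-V/def2-TZVP//B3LYP-D3(BJ)/def2-SVP in the gas phase. Handling the low modes differently gives a barrier of 4.6 kcal/mol in free energy (low modes after Grimme, 1 atm) above the reactant at its lowest located minimum at ωB97M-V/def2-TZVP//B3LYP-D3(BJ)/def2-SVP in the gas phase. With the standard state changed once again, the figure is a barrier of 4.6 kcal/mol in free energy (low modes after Grimme, 1 M) above the reactant at its lowest located minimum at ωB97M-V/def2-TZVP//B3LYP-D3(BJ)/def2-SVP in the gas phase.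

Next comes the method behind the energy. The barrier in electronic energy above the reactant at its lowest located minimum in the gas phase, always with the saddle point and the minima on both sides as optimised at B3LYP-D3(BJ)/def2-SVP, comes to 2.5 kcal/mol at B3LYP-D3(BJ)/def2-SVP, 3.1 kcal/mol at B3LYP-D3(BJ)/6-31G(d), 0.9 kcal/mol at PBE0-D3(BJ)/def2-SVP, 3.0 kcal/mol at ωB97X-D/def2-SVP and 3.7 kcal/mol at ωB97M-V/def2-TZVP. Taking the methods one at a time, going from B3LYP-D3(BJ)/def2-SVP to B3LYP-D3(BJ)/6-31G(d)//B3LYP-D3(BJ)/def2-SVP, in electronic energy in the gas phase, moves the barrier, counted from the reactant at its lowest located minimum, by 0.6 kcal/mol, which counts as about the same. Going from B3LYP-D3(BJ)/def2-SVP to PBE0-D3(BJ)/def2-SVP//B3LYP-D3(BJ)/def2-SVP, in electronic energy in the gas phase, lowers the barrier, counted from the reactant at its lowest located minimum, by 1.6 kcal/mol. Going from B3LYP-D3(BJ)/def2-SVP to ωB97X-D/def2-SVP//B3LYP-D3(BJ)/def2-SVP, in electronic energy in the gas phase, moves the barrier, counted from the reactant at its lowest located minimum, by 0.5 kcal/mol, which counts as about the same.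

That leaves where the step leads. The path ends with a reaction energy of -7.1 kcal/mol in electronic energy between the minima at the two ends of the path at ωB97M-V/def2-TZVP//B3LYP-D3(BJ)/def2-SVP in the gas phase. The geometry's own method has a reaction energy of -7.8 kcal/mol in electronic energy between the minima at the two ends of the path at B3LYP-D3(BJ)/def2-SVP in the gas phase. The step also shows a reaction energy of -12.3 kcal/mol in electronic energy between the separate, relaxed molecules of the two sides at ωB97M-V/def2-TZVP//B3LYP-D3(BJ)/def2-SVP in the gas phase. The blind forecast of -15.0 kcal/mol for the reaction energy in electronic energy between the separate, relaxed molecules of the two sides at ωB97M-V/def2-TZVP//B3LYP-D3(BJ)/def2-SVP in the gas phase lies 2.7 kcal/mol under the calculated value.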